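`C[Si:4](C)(C)[C:3](C1CCCC1)=[O:9]`

The bond to be made is Si4-O9 and the bond to be broken is Si4-C3, in the reaction `C[Si:4](C)(C)[C:3](C1CCCC1)=[O:9]>>C[Si:4](C)(C)[O:9][C:3]C1CCCC1`. As drawn, from left to right, this step is a 1,2-shift of silicon from carbon to oxygen in an acylsilane.

What is the starting molecule? C3 is a carbonyl carbon, double-bonded to O9, and it carries two other substituents. One is the trimethylsilyl group, attached through Si4. The other is a cyclopentyl group, attached through a ring carbon. C3 bears no hydrogen, and O9 is bonded to C3 alone.

What sits on silicon? Si4 carries three methyl groups, and they stay on it from one side of the arrow to the other. Its remaining bond is the one that changes partner: to C3 on the left, to O9 on the right.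

What does the cyclopentyl group bring? The cyclopentyl group is a saturated ring of five carbon atoms. None of its bonds changes in this step as drawn. The ring carbon attached to C3 bears one hydrogen and two methylene neighbours.

What does the product look like? On the right, O9 has two bonds, one to Si4 and one to C3, and the trimethylsilyl group now stands on oxygen. C3-O9 drops to a single bond. C3 keeps its bond to the cyclopentyl group and has no other partner. As drawn it has two bonds, so the product is a carbene carrying a trimethylsilyloxy group and a cyclopentyl group.

Do the two sides differ in composition? They do not: the same atoms stand on both sides, and neither structure carries a formal charge. One molecule turns into an isomer of itself, with no partner coming in and nothing leaving.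

What the structures leave open is a position: how far along its path does the saddle point of this step lie, and where does that stand among the steps of its class?

At B3LYP-D3(BJ)/def2-SVP in the gas phase: electronic energies, counted from the minimum at the reactant end of the path; a bond's progress is the share made of its change in Wiberg bond order between the path's two ends. This step's barrier is 36.3 kcal/mol and its reaction energy +29.5 kcal/mol. The saddle point has Si4-O9 at 1.87 Å (bond order 0.42) and Si4-C3 at 2.06 Å (bond order 0.47). There the two forming and breaking bonds have come 53% of their way on the mean; in its class, 50 steps computed alike, the median is 56% and eight of ten lie between 50% and 62%: this step lies inside that span. Cut in two at their median reaction energy, +32.5 kcal/mol, these steps part so: the less uphill half has its saddle points at a median of 51%, the other half at 58%: in this class the bonds have come less far at the saddle points of the less uphill steps; this step is of the less uphill half. Over 154 classes computed alike the classes' saddle points lie at a median of 26% in the most downhill third of the classes, by their median reaction energies (-108.0 kcal/mol to -35.0 kcal/mol), of 39% in the middle third and of 51% in the third at the uphill end (-10.0 kcal/mol to +38.3 kcal/mol); this step's class, at +32.5 kcal/mol, stands in the last third; for related steps textbooks know this direction, the more downhill the earlier the saddle point, as the Hammond postulate. Eight of ten or more of the steps of this step's class keep within 6 points of its median; allow for as much on a next step of the class; less far the less uphill that next step is. With the geometries unchanged, a better level, ωB97M-V/def2-TZVP, gives this step a barrier of 29.3 kcal/mol and a reaction energy of +23.0 kcal/mol. At ωB97M-V/def2-TZVP the median reaction energy for this step's class would be about +26 kcal/mol in place of +32.5 kcal/mol.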